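Student: In `CC=C=C=CCC`, what happens to the bonds on the way to ethylene and the enyne, and how high is the climb?

Start with what the drawing shows. In `CC=[C:3]=[C:9]=[CH:5][CH2:7][CH3:6]` three cumulated double bonds run along four carbons. One end of that chain carries a methyl group. The other end, C5, carries an ethyl group made of the methylene C7 and the terminal methyl carbon C6, and H6 is one of the hydrogens on C6. C3 and C9 are the two inner carbons of the cumulated chain and bear no hydrogen. The products are `[CH2:6]=[CH2:7]` and `[CH:5]#[C:9]/[CH:3]=C\C`. To get there, C3-H6 forms, C6-H6 breaks and C7-C5 breaks. C7-C6 rises to a double bond, C5-C9 rises to a triple bond, C3-C9 drops to a single bond, and the ethyl group leaves as ethylene. The atoms H6, C6, C7, C5, C9 and C3 make up a ring of six atoms at the transition state.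

A forecaster who saw only the structures expected a single continuous motion through one transition state, reasoning that no intermediate would be needed. The forecaster reasoned that turning the cumulated chain into a conjugated enyne should leave reactant and products close in energy. It reasoned that this should ease the barrier, while the breaking of a methyl carbon-hydrogen bond and a carbon-carbon single bond in the same motion should keep it from being small. The forecaster thought that the light hydrogen would move readily toward a reactive C3, so that C6-H6 would change before C7-C5. From the balance of energies it expected a central transition state.

Now walk the path. Two conventions come beforehand: energies are given in electronic energy at B3LYP-D3(BJ)/def2-SVP in the gas phase, unless something else is named, and a barrier is counted from the minimum at the reactant end of the path. Also, by bond order is meant the Wiberg bond order in the IAO basis.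

Look at the climbing side and ask where H6 stands between its two carbons, and how long the bond from the ethyl group to the chain is there. In the calculation, 24% into the stretch of the path in which the bonds change, the electronic energy at B3LYP-D3(BJ)/def2-SVP in the gas phase stands at 41.0 kcal/mol above the minimum at the reactant end of the path; C3-H6 is 1.62 Å long (bond order 0.17), C6-H6 is 1.17 Å long (0.77), C7-C5 is 1.79 Å long (0.83).

What stands at the top? The path passes over a barrier in electronic energy above the minimum at the reactant end of the path at B3LYP-D3(BJ)/def2-SVP in the gas phase that comes to 55.6 kcal/mol. Single-point energies on the same geometries yield a barrier in electronic energy above the minimum at the reactant end of the path at ωB97M-V/def2-TZVP//B3LYP-D3(BJ)/def2-SVP in the gas phase that comes to 58.4 kcal/mol. On the height, the blind forecast of 42.0 kcal/mol for the barrier in electronic energy above the minimum at the reactant end of the path at B3LYP-D3(BJ)/def2-SVP in the gas phase came out 13.6 kcal/mol too low.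

Where does the top lie within the bond changes? The transition state comes at 44% of the stretch of the path in which the bonds change. As to its character, the blind forecast that the transition state would be central does not hold: judged by how far the bond changes have come, the transition state is late.

Do the three bonds change as a set or in turn? C6-H6 is half changed at 35% of the stretch of the path in which the bonds change, and C7-C5 is half changed at 43% of that stretch. Concerning the sequence, the blind forecast that C6-H6 would change before C7-C5 along the path has these numbers leaning its way: they put C6-H6 ahead, though not by enough on every measure for a firm call. The forecast that the path would run in one stage holds: along the path the bonds change in one stage.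

Finally go to the product end and look at the same three distances, now with ethylene departing from the enyne: 95% into the stretch of the path in which the bonds change, the electronic energy at B3LYP-D3(BJ)/def2-SVP in the gas phase stands at 39.4 kcal/mol above the minimum at the reactant end of the path; C3-H6 is 1.10 Å long (bond order 0.86), C6-H6 is 1.99 Å long (0.05), C7-C5 is 2.56 Å long (0.06). At this level that point, though not yet the relaxed products, lies well above the reactant, whereas the forecaster expected reactant and products to be close in energy.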